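How high is the barrier for this step? Turn to the drawing: `[CoH:1]<-1(<-[CH2:4]=[CH:2]1CN1C(S/C(=C\c2ccc3nsnc3c2)C1=O)=S)(<-[P:6](c1ccccc1)(c1ccccc1)c1ccccc1)(<-[C-]#[O+])<-[C-:3]#[O+]>>[Co:1](<-[C-:3]#[O+])(<-[C-]#[O+])(<-[P:6](c1ccccc1)(c1ccccc1)c1ccccc1)[CH2:4][CH2:2]CN1C(=O)/C(SC1=S)=C/c1cc2nsnc2cc1`. Arrows mark ligand atoms that lend electrons to the metal, and neighbouring carbons with arrows are held side-on as one unit. What sits on the metal? The ligands of Co1 at the start include triphenylphosphine and two carbon monoxide ligands, beside H1 and the alkene C2-C4. That alkene carries, on C2, a methylene leading to the nitrogen of a rhodanine ring with a benzothiadiazolyl methylidene group. What does the step do? The step is a hydride shift from cobalt to the inner carbon of a bound alkene. C2-H1 forms, and Co1-H1 and Co1-C2 pass into an agostic contact. The drawing leaves it out, but at the end H1 and C2 are still held by Co1, an agostic contact. The source of both energies and geometries is the neural network potential OrbMol v2; OrbMol v2 approximates ωB97M-V/def2-TZVPD, and a small network trained at that level on similar steps corrected energies and geometries alike. The complex was treated as a singlet throughout. The alkene starts lined up with the bond from Co1 to H1. At the start P6 stands opposite H1 on Co1, and at the end it still stands opposite H1.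

The forecaster had the drawing, the kind of step, the method and a note on the starting form, and no number. The forecaster judged that the starting complex needed little reorganisation before H1 shifted to C2. It reasoned that the strong donation of the phosphine weakened and polarised Co1-H1, while the carbonyl ligands drew electron density away and kept the alkene electrophilic enough to accept the hydrogen, and together these pointed it to a low barrier. The forecaster judged the methylene substituent on C2 mildly electron-withdrawing and somewhat bulky but set away from the metal, and it expected the phosphine to tolerate the primary alkyl on C4. It weighed a metal-hydrogen bond and the alkene hold against a carbon-hydrogen bond and a metal-alkyl bond, and reasoned that a beta agostic contact would recover part of what the electron-deficient cobalt lost, which led it to expect a step slightly downhill. For the saddle point it expected H1 still mostly on cobalt, with Co1-H1 stretched only modestly and C2-H1 still long.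

What did the calculation find? The measure is gas-phase electronic energy, from the starting minimum. The step passes a saddle point 2.3 kcal/mol above the start. The barrier rests on one starting conformer. The second minimum sits 2.0 kcal/mol below the first, which leaves a barrier of 4.3 kcal/mol for the way back. And the verdict on the energies? For the barrier the guess stood at 10.0 kcal/mol, 7.7 kcal/mol too high. The forecast of -2.0 kcal/mol for the end minus the start met the computed value.

Now take the forming bond. At the saddle point C2-H1 is 1.63 Å, in the product form 1.21 Å. For C2-H1 at the saddle point the guess stood at 1.70 Å, 0.07 Å too long. What happens on the metal side? Co1-H1 stands at 1.49 Å in the transition state, against 1.47 Å in the reactant form and 1.66 Å in the product form. The guess for Co1-H1 at the transition state, 1.55 Å, turned out 0.06 Å too long. Co1-C2 stands at 2.14 Å at the saddle point, against 2.22 Å in the reactant form and 2.16 Å in the product form. Co1-C4 passes from 2.07 Å at the saddle to 1.96 Å in the product form. C2-C4 is 1.36 Å in the reactant form, 1.40 Å at the transition state and 1.48 Å in the product form. And the remaining ligands? At the transition state Co1-C3 measures 1.80 Å; it is 1.76 Å in the reactant form and 1.83 Å in the product form. Co1-P6 is 2.20 Å in the reactant form, 2.17 Å at the saddle and 2.14 Å in the product form.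

How far can you trust all this? In one direction, forward or back, the barrier lies near the method's error. Zero-point energy is left out of the electronic energies, and a hydrogen moves in this step. One arrangement of the ligands was computed. No other reactive group of the molecule was tried. The calculation did not choose which carbon ends on cobalt; the drawing set it.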